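Question: what barrier, what lengths of the forming bonds and what kind of transition state belong to the step `C[N-:6][N+:4]#[C:3]C(F)(F)F.C1CC([CH:2]=[CH2:5])C1>>C[N:6]1[N:4]=[C:3](C(F)(F)F)[C@H:2](C2CCC2)[CH2:5]1`?

The forecaster could see the structures and the bonds that change, and it could see no number of the calculation. The step drawn here, read from left to right, is a 1,3-dipolar cycloaddition of a nitrile imine to an alkene. Partner A is `C[N-:6][N+:4]#[C:3]C(F)(F)F`, which bears C3, N4 and N6, and partner B is `[CH2:5]=[CH:2]C1CCC1`, which bears C2 and C5. In partner A, C3 carries the trifluoromethyl group and N6 carries a methyl group, with N4 between them. N6 bears the formal negative charge and N4 the formal positive charge. In partner B, C2 carries the cyclobutyl ring and C5 is a methylene end. Two bonds form, C3-C2 and N6-C5, and the reacting atoms make up a ring of five atoms at the transition state. C2-C5 drops to a single bond, and C3-N4 drops from a triple to a double bond.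

The forecaster reasoned that the trifluoromethyl group would lower the frontier orbital energies of partner A and make C3 quite electrophilic. From this one would expect C3-C2 to be the shorter of the two forming distances and N6-C5 to be noticeably longer. The forecaster argued that the nitrogen end would be the poorer partner and that its methyl group would add mild pressure. The forecaster assumed that the cyclobutyl group on C2 would keep C3-C2 from getting extremely short. The forecaster judged that partner A would be a reactive dipole and that partner B would be a reasonable match for it. The forecaster inferred its barrier above the complex from this pairing and from the range it expected for such a pair. The forecaster concluded that bond formation would be partial at the saddle point and that a strongly exothermic step should pass through an early transition state.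

The calculation takes these points one at a time. The path has a single stage, and the saddle point on it has a single imaginary frequency of 273i cm-1. The optimised structure there has C3-C2 measuring 2.36 Å at the transition state. The forecast of 2.22 Å for C3-C2 turned out 0.14 Å too short, which counts as a hit. The second new bond appears with N6-C5 measuring 2.45 Å. On that distance, the forecast of 2.50 Å for N6-C5 turned out 0.05 Å too long, which counts as a hit. The finished ring has C3-C2 measuring 1.52 Å at the product end of the path and N6-C5 measuring 1.47 Å. As for the motion across the saddle point, C3-C2 makes up 57% of the stretching of the two forming bonds in the imaginary mode, and N6-C5 makes up 43% of the stretching of the two forming bonds in the imaginary mode.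

How far have the bonds come? Here the charges are IAO charges and the bond orders are of Wiberg's kind, in the IAO basis, at B3LYP-D3(BJ)/def2-SVP. The bond order of C3-C2 at the transition state, 0.23, and that of N6-C5, 0.20, are about the same. C3-C2 stands at 23% of its change in bond order at the transition state, and N6-C5 stands at 20% of its change in bond order. Over the pair, the two forming bonds have made 22% of their change in bond order on average. The bonds of the partners stand at a bond order of 2.00 for C3-N4, a bond order of 1.70 for C2-C5 and a bond order of 1.53 for N6-N4. The blind forecast that the transition state would be early holds: this is an early transition state.

Next come the electrons and the energies. The saddle point carries a net charge of -0.02 e on partner A at the transition state and a net charge of 0.02 e on partner B at the transition state. Partner A has the HOMO of partner A at -7.0 eV at B3LYP-D3(BJ)/def2-SVP and the LUMO of partner A at -1.4 eV at B3LYP-D3(BJ)/def2-SVP. Partner B has the HOMO of partner B at -6.9 eV at B3LYP-D3(BJ)/def2-SVP and the LUMO of partner B at 0.4 eV at B3LYP-D3(BJ)/def2-SVP. Between the two, the gap from the HOMO of partner B to the LUMO of partner A at B3LYP-D3(BJ)/def2-SVP, 5.5 eV, is smaller than the gap from the HOMO of partner A to the LUMO of partner B at B3LYP-D3(BJ)/def2-SVP, 7.4 eV.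

For the energies, unless the sentence names something else, read every energy as electronic energy at ωB97M-V/def2-TZVP on geometries from B3LYP-D3(BJ)/def2-SVP in the gas phase and every barrier as measured from the complex of the two partners. The step as a whole comes with a -71.7 kcal/mol reaction energy between the minima at the two ends of the path, in electronic energy at ωB97M-V/def2-TZVP//B3LYP-D3(BJ)/def2-SVP in the gas phase. Reaching the saddle point bends both molecules, and the electronic distortion energy of partner B at B3LYP-D3(BJ)/def2-SVP in the gas phase, 4.9 kcal/mol, is smaller than that of partner A, 10.6 kcal/mol. Opposite this cost stands an electronic interaction energy of -13.7 kcal/mol between the two distorted partners at the transition state at B3LYP-D3(BJ)/def2-SVP in the gas phase. What remains is the height of the saddle point itself. The barrier in electronic energy above the complex of the two partners in the gas phase, always with the saddle point and the minima on both sides as optimised at B3LYP-D3(BJ)/def2-SVP, comes to 7.4 kcal/mol at B3LYP-D3(BJ)/def2-SVP, 9.6 kcal/mol at B3LYP/6-31G(d), 6.6 kcal/mol at B3LYP-D3(BJ)/6-31G(d), 9.6 kcal/mol at ωB97X-D/def2-SVP and 10.5 kcal/mol at ωB97M-V/def2-TZVP. The blind forecast of 13.0 kcal/mol for the barrier in electronic energy above the complex of the two partners at ωB97M-V/def2-TZVP//B3LYP-D3(BJ)/def2-SVP in the gas phase turned out 2.5 kcal/mol too high.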